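`C[C:3]1(C)[C:9](=O)[O:4][C@H:8]1C#N`

C3-C9 and C8-O4 are the two bonds that have to break, and you can find both in the reaction as drawn: `C[C:3]1(C)[C:9](=O)[O:4][C@H:8]1C#N>>C[C:3](C)=[CH:8]C#N.O=[C:9]=[O:4]`. As drawn, from left to right, this step is a loss of carbon dioxide from a beta-lactone ([2+2] cycloreversion to an alkene). Now look at the reactant, `C[C:3]1(C)[C:9](=O)[O:4][C@H:8]1C#N`, and you see a ring of four atoms. Walk round it: C3 carries two methyl groups and is bonded to C9, the carbonyl carbon; C9 is bonded to O4, O4 to C8, and C8, which bears the cyano group and a hydrogen, is bonded back to C3. On the product side, C3-C8 rises to a double bond in `CC(C)=CC#N`, and O4-C9 rises to a double bond in `O=C=O`.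

What do you need to ask? Do the two breaking bonds go in one stage, or does something lie between? What does the ring look like at the top of the path? And what does the climb cost?

Take the path itself. You get a saddle point with a single imaginary frequency of 904i cm-1, and the path has a single stage. What are the breaking bonds like there? The optimised structure has lengths of 1.79 Å for C3-C9 and 2.12 Å for C8-O4 at the transition state. Compare the start of the path, with C3-C9 at 1.54 Å at the reactant end of the path and C8-O4 at 1.45 Å.

Now turn to bond orders. By bond order is meant the Wiberg bond order in the IAO basis, by charge the IAO charge, at B3LYP-D3(BJ)/def2-SVP. Which of the two bonds has come further? C8-O4 is further along than C3-C9 at the transition state, because the bond order of C8-O4 at the transition state, 0.22, is smaller than that of C3-C9, 0.53. Put as progress, C3-C9 stands at 41% of its change in bond order at the transition state, and C8-O4 stands at 75% of its change in bond order. And where does the transition state lie between reactant and product? The two breaking bonds have made 58% of their change in bond order on average, and this is a central transition state.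

What happens to the charge on the departing unit? On the oxygen you have O4 with a charge of -0.35 e at the reactant end of the path and O4 with a charge of -0.48 e at the transition state. On its carbon neighbour you have C9 with a charge of 0.52 e at the reactant end of the path and C9 with a charge of 0.58 e at the transition state.

So how high is the climb? What follows is free energy (harmonic, 1 M) at ωB97M-V/def2-TZVP on geometries from B3LYP-D3(BJ)/def2-SVP in the gas phase, with each barrier counted from the reactant at its lowest located minimum, wherever nothing else is named. For this step the calculation gives a barrier that comes to 43.7 kcal/mol above the reactant at its lowest located minimum, in free energy (harmonic, 1 M) at ωB97M-V/def2-TZVP//B3LYP-D3(BJ)/def2-SVP in the gas phase. And where does the step end? It ends with a -30.6 kcal/mol reaction energy between the separate, relaxed molecules of the two sides, in free energy (harmonic, 1 M) at ωB97M-V/def2-TZVP//B3LYP-D3(BJ)/def2-SVP in the gas phase.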